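The task is to follow the step below along its path from the reactant end to the product end, to say where the transition state lies and how high the barrier is, and to give the energy of the reaction.

At the reactant end every bond stands as drawn on the left of `C/[N+:1]([CH2-:5])=[CH:6]\[C:2](C)=O.C/[CH:9]=[CH:4]\CC#N>>C[N:1]1[CH2:5][C@H:9](C)[C@H:4](CC#N)[C@@H:6]1[C:2](C)=O`.

The step drawn here, read from left to right, is a 1,3-dipolar cycloaddition of an azomethine ylide to an alkene.

The first species on the left is the dipole. Its middle atom, N1, bears a formal positive charge and a methyl group. Its two ends are C5 and C6: C5 is a methylene end with a formal negative charge, and C6 is a carbon with one hydrogen that carries the acetyl group through C2. The second species is the alkene, with C9 and C4 joined by the double bond. C9 carries a methyl group, and C4 carries a methylene group bearing the cyano group.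

Reading across the arrow, two bonds must form: C5-C9 and C6-C4 are the new bonds. C4-C9 drops to a single bond, and so does N1-C6. The formal charges on N1 and C5 are gone on the right. The drawn product holds a five-membered ring. Its atoms run from N1 through C5, C9, C4 and C6 back to N1. The methyl group now stands on C9 and the cyanomethyl group on C4, next to C6 with its acetyl group.

The transition state on this path has the endo shape, with the methyl group as the reference group on the alkene, and the non-reacting carbonyl group on C6 is s-cis.

With the structures read, the path itself comes next. The path has a single stage. Here the level is B3LYP-D3(BJ)/def2-SVP in the gas phase, energies are told in electronic energy and a barrier is measured from the complex of the two partners, save where something else is named. Bond orders are Wiberg bond orders in the IAO basis.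

Where does the transition state lie? The transition state comes at 42% of the stretch of the path in which the bonds change.

Is that place early or late? Early or late is judged here by the bond orders: on average the two forming bonds have come 31% of their way at the transition state (early under 40%, late over 60%), which makes it early; the place on the way, in per cent of the stretch, is a second measure.

The atoms to look at there are C6 and C4, and C5 and C9: once 42% of the stretch of the path in which the bonds change lies behind, the electronic energy at B3LYP-D3(BJ)/def2-SVP in the gas phase has come to 11.0 kcal/mol above the complex of the two partners; C6-C4 measures 2.53 Å (bond order 0.23), C5-C9 measures 2.21 Å (0.36).

How high is the barrier? The calculation gives a barrier of 11.0 kcal/mol above the complex of the two partners, in electronic energy at B3LYP-D3(BJ)/def2-SVP in the gas phase. Beside it stands a barrier of 12.2 kcal/mol above the complex of the two partners, in electronic energy at ωB97M-V/def2-TZVP//B3LYP-D3(BJ)/def2-SVP in the gas phase.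

Then the eye goes to C6-C4 and C5-C9 once more: once 74% of the stretch of the path in which the bonds change lies behind, the electronic energy at B3LYP-D3(BJ)/def2-SVP in the gas phase has come to 6.5 kcal/mol below the complex of the two partners; C6-C4 measures 2.17 Å (bond order 0.61), C5-C9 measures 1.69 Å (0.88).

The point at 74% of that stretch is not the path's end: its energy stands 27.6 kcal/mol above the minimum at the product end of the path. The step has a reaction energy that comes to -34.1 kcal/mol between the minima at the two ends of the path, in electronic energy at B3LYP-D3(BJ)/def2-SVP in the gas phase. With the geometries unchanged, a better level, ωB97M-V/def2-TZVP, gives this step a reaction energy of -44.0 kcal/mol.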